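Start with the groups at the reacting atoms, as drawn: `CS/[C:1](=[CH:7]/C)[O:9][B:4](C)C.C[CH:6]=[O:3]>>CS[C:1]([C@@H:7](C)[C@@H:6](C)[O:3][B:4](C)C)=[O:9]`. As drawn, from left to right, this step is an aldol addition of a boron enolate to an aldehyde over a ring of six in which boron passes from the enolate's oxygen to the aldehyde's. The enolate, `C/[CH:7]=[C:1](\[O:9][B:4](C)C)SC`, carries a methylthio group and O9 on C1, and a methyl group and a hydrogen on C7. Across its double bond the methyl group on C7 is drawn cis to O9 and trans to the methylthio group. B4 is the boron, bonded to O9 and holding two methyl groups. The aldehyde, `C[CH:6]=[O:3]`, is acetaldehyde: C6 carries a methyl group and a hydrogen, and O3 is its carbonyl oxygen. On the right stands a single molecule, `CS[C:1](=[O:9])[C@@H:7](C)[C@@H:6](C)[O:3][B:4](C)C`, a thioester with C1 as its carbonyl carbon and O9 as its carbonyl oxygen. C7 and C6 are adjacent stereocentres there, each drawn with a defined configuration and each bearing a methyl group and a hydrogen. The new bonds are C7-C6, joining the enolate's carbon to the aldehyde's carbon, and B4-O3, joining boron to the aldehyde's oxygen. O9-B4 breaks. C1-O9 rises to a double bond, C7-C1 drops to a single bond, and O3-C6 drops to a single bond. For both reaction energies the reactant side's energy is taken off the product side's: a difference between the separate, relaxed molecules of the two sides; the class is one in which two molecules become one; energies, geometries and harmonic frequencies alike come from B3LYP-D3(BJ)/def2-SVP, gas phase. This step's reaction energy is -39.1 kcal/mol in electronic energy and -34.6 kcal/mol with zero-point energy: a correction of +4.5 kcal/mol. The correction is a change in zero-point energy, the energy that every vibration keeps even at absolute zero: two molecules end as one, so free motion has turned into further vibrations, and the product side holds more zero-point energy. Over all 22,029 computed steps in which two molecules become one, whatever their class, none larger than 28 non-hydrogen atoms, the median correction is +4.5 kcal/mol, four in five from +3.4 kcal/mol to +5.6 kcal/mol; for a similar step of a class not counted here: add 4.5 kcal/mol to its electronic reaction energy; margin 1.1 kcal/mol. That count is mostly of cycloadditions, though, and a whole class of any kind can lie outside its margin. Narrowed to this class (54 counted steps) the median correction is +4.2 kcal/mol and four in five fall between +3.5 kcal/mol and +4.8 kcal/mol; this step's own correction lies inside that range. To estimate the reaction energy with zero-point energy of a further step of this class, add 4.2 kcal/mol to its electronic reaction energy and allow 0.7 kcal/mol (how far that range reaches from its median); neither margin says how accurate a reaction energy is at this level: each measures the spread of the correction. For this step the coarser estimate, -34.6 kcal/mol, meets the computed value to the tenth. The class's rule, worked likewise: -39.1 kcal/mol plus 4.2 kcal/mol gives -34.9 kcal/mol, 0.3 kcal/mol from the computed -34.6 kcal/mol, inside the class's margin of 0.7 kcal/mol; on this step the rule by the count of molecules is the closer of the two.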